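`C/[N+:3]([CH2-:9])=[CH:6]/C#N.C/[CH:7]=[CH:4]/C=O>>C[N:3]1[CH2:9][C@H:4](C=O)[C@@H:7](C)[C@@H:6]1C#N`

`C/[N+:3]([CH2-:9])=[CH:6]/C#N.C/[CH:7]=[CH:4]/[N+](=O)[O-]>>C[N:3]1[CH2:9][C@@H:4]([N+](=O)[O-])[C@H:7](C)[C@H:6]1C#N`

Taken from left to right as drawn, the one reaction is a 1,3-dipolar cycloaddition of an azomethine ylide to an alkene and so is the other.

The formyl member and the nitro member start from the same azomethine ylide: a nitrogen, N3, that carries a methyl group, with a methylene end, C9, on one side and a double bond to C6, the carbon with the cyano group, on the other. N3 has a formal plus charge and C9 a formal minus charge. The partner in each member is an alkene between C7 and C4, with a methyl group on C7. On the right of each arrow stands one uncharged molecule, a five-membered ring with one nitrogen in it. The right-hand side has two new bonds, C6-C7 and C9-C4, and these close the ring. C7-C4 drops to a single bond. The ylide's carbon-nitrogen double bond is also gone, and a single bond stands in its place. The one changed group is on C4: formyl in the formyl member, nitro in the nitro member. It stands directly on an atom whose bonds change, on the alkene carbon C4 on the left and on the ring carbon C4, now bonded to C9, on the right.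

What is compared throughout is the electronic reaction energy at B3LYP-D3(BJ)/def2-SVP; lower means more negative or less positive, and a lower member is named only where the two differ by more than 1.0 kcal/mol; one definition serves both members: right-hand side less left-hand side, taken between the separate, relaxed molecules of the two sides; in the solvent model no structure is relaxed again: reactants and products stand as optimised in the gas phase. The formyl member has a reaction energy of -51.2 kcal/mol in the gas phase, the nitro member one of -55.9 kcal/mol; the difference comes to 4.7 kcal/mol, and the lower value belongs to the nitro member. In a conductor-like polarizable continuum model of acetonitrile, -45.3 kcal/mol is computed as the reaction energy of the formyl member, -50.3 kcal/mol as that of the nitro member; the difference comes to 5.0 kcal/mol, and the lower value belongs to the nitro member. On paper, the nitro member's reaction forwards and the formyl member's backwards add up to an exchange, whose energy is the nitro member's reaction energy less the formyl member's. The shifts from the gas phase to the conductor-like model of acetonitrile are +5.9 kcal/mol (the formyl member) and +5.6 kcal/mol (the nitro member); that takes the difference from -4.7 kcal/mol to -5.0 kcal/mol: a change of 0.3 kcal/mol. Within the class (381 counted pairs from 354 reactions), by size, reaction energies shift by 4.3 kcal/mol in the median and differences change by 0.5 kcal/mol; eight in ten differences change by no more than 1.0 kcal/mol; a lower member can be named in the gas phase in 298 pairs: in the conductor-like model of acetonitrile the same member is lower in 280, the other in none, and the call is too close in 18; this pair was itself counted. In the case of one more pair from this class, take the difference as it stands in the gas phase and use that value in the conductor-like model of acetonitrile: eight pairs out of ten stay within 1.0 kcal/mol; the ranking is kept in 280 of 298 ranked pairs; single reaction energies are shifted at least twice as much, 4.3 kcal/mol against 0.5 kcal/mol in the median; agreement between the two settings is counted; the accuracy of the continuum model is a separate matter. The rule, applied to this pair, misses by 0.3 kcal/mol, within the 1.0 kcal/mol allowed; the ranking is the same both times: the nitro member lies lower in the gas phase and in the conductor-like model of acetonitrile.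

How often such an estimate holds was counted on some computed cases of the class; for further cases it may hold less often.

On the same geometries the more reliable ωB97M-V/def2-TZVP gives gas-phase reaction energies of -59.3 kcal/mol for the formyl member and -63.0 kcal/mol for the nitro member.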